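`O=c1o[cH:4][cH:8][cH:6][cH:2]1.Cc1ccc([CH:9]=[CH2:3])cc1>>Cc1ccc([C@H:9]2[C@@H:2]3C(=O)O[C@@H:4]([CH:8]=[CH:6]3)[CH2:3]2)cc1`

`O=c1o[cH:4][cH:8][cH:6][cH:2]1.C1CC1[CH:9]=[CH2:3]>>O=C1O[C@@H:4]2[CH:8]=[CH:6][C@H:2]1[C@@H:9](C1CC1)[CH2:3]2`

Each of the two reactions drawn here, read from left to right, is a Diels-Alder reaction of a 2-pyrone with an alkene.

In both reactions the diene is the same pyrone, a six-membered unsaturated lactone. Its ring oxygen is bonded to C4 and to the carbonyl carbon, and the carbonyl carbon is bonded to C2; the ring double bonds are drawn at C2-C6 and C8-C4. The partner in both is an alkene with one substituent, whose double bond joins C9 to the methylene end C3. Two bonds form, C2-C9 and C4-C3. C9-C3 drops to a single bond, as do C2-C6 and C8-C4, while C6-C8 rises to a double bond. No bond breaks as drawn, and the ring oxygen and carbonyl group stay in place.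

The one group that is changed stands on C9, an atom that gains a bond. In the 4-methylphenyl member, C9 carries a benzene ring with a methyl group at the ring position opposite the attachment. In the cyclopropyl member, C9 carries a cyclopropyl group, attached through one of its ring carbons.

Each product is a bridged bicyclic lactone with a new six-membered all-carbon ring. Its bridgeheads, C2 and C4, are linked by three bridges: the carbonyl carbon with the ring oxygen, C6 and C8 with their double bond, and C9 and C3. The changed group remains on C9.

One set of geometries, from B3LYP-D3(BJ)/def2-SVP, serves both kinds of energy, and the harmonic frequencies come from there too; the level and the medium stay the same throughout: B3LYP-D3(BJ)/def2-SVP, in the gas phase; no lower barrier is named where the two lie within 1.0 kcal/mol; for either member a barrier is the height above the separated molecules; a free energy here means 298.15 K and an ideal gas at 1 atm for every molecule; the free energy, unlike the electronic energy, counts that two separate molecules give up free motion to reach one saddle point. In electronic energy, the 4-methylphenyl member has a barrier of 13.3 kcal/mol and the cyclopropyl member one of 16.4 kcal/mol; the 4-methylphenyl member's is the lower by 3.1 kcal/mol. The 4-methylphenyl member's barrier stands at 28.2 kcal/mol and the cyclopropyl member's at 31.0 kcal/mol in free energy: the 4-methylphenyl member has the lower barrier, by 2.8 kcal/mol. The barriers move by +14.9 kcal/mol for the 4-methylphenyl member and by +14.6 kcal/mol for the cyclopropyl member between electronic energy and free energy; with its sign, as the cyclopropyl member's barrier less the 4-methylphenyl member's, the gap reads +3.1 kcal/mol and then +2.8 kcal/mol: a move of 0.3 kcal/mol. With 183 pairs of 132 reactions of this class counted, a gap moves by 0.4 kcal/mol in the median where a barrier moves by 15.0 kcal/mol (sizes alone), and by 0.7 kcal/mol or less in eight pairs of ten; among the 132 pairs with a called gap in electronic energy the order is the same in free energy for 119, the other way round for 1 and too close to call for 12; this pair is one of those counted. When a further pair of the class is taken up, take the gap in electronic energy as the estimate of the gap in free energy, usually to within 0.7 kcal/mol; a barrier by itself moves by 15.0 kcal/mol in the median, at least twice as far as a gap (0.4 kcal/mol); how true the harmonic treatment is lies outside these numbers. For this pair the gap's move is 0.3 kcal/mol: within the 0.7 kcal/mol that covers eight cases of ten; the pair's order holds: the 4-methylphenyl member has the lower barrier in electronic energy and in free energy.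

How often such an estimate holds was counted on some computed cases of the class; for further cases it may hold less often.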